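Student: How can one saddle point carry several barriers, and what does each of them count?

Tutor: Begin with the ring of atoms in which the bonds change, and read it off the reaction as drawn: `CC(C)[N:3]=[N+:5]=[N-:6].C[C:8]#[C:9]c1ccoc1>>CC(C)[n:3]1[n:5][n:6][c:9](-c2ccoc2)[c:8]1C`. Five atoms make up that ring at the transition state: N3, N5 and N6 of the azide, and C8 and C9 of the alkyne. As drawn, from left to right, this step is a 1,3-dipolar cycloaddition of an azide to an alkyne. In the product the isopropyl group stands on N3, the methyl group on C8 and the furan ring on C9. Two bonds form, N3-C8 and N6-C9, and they close the ring.

A barrier is a difference between two points on the path, so each quoted value rests on choices. What kind of energy goes into it? Which point serves as the zero? How high does the saddle point stand under each choice?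

We need a convention for the start: unless something else is named, an energy here is an electronic energy at ωB97M-V/def2-TZVP on geometries from B3LYP-D3(BJ)/def2-SVP in the gas phase and a barrier is counted from the separated molecules. In the calculation the step then faces a barrier of 20.7 kcal/mol above the separated molecules, in electronic energy at ωB97M-V/def2-TZVP//B3LYP-D3(BJ)/def2-SVP in the gas phase.

Now take the kinds of energy one term at a time. Zero-point energy is the vibrational energy that a molecule keeps even in its lowest vibrational state. With that term included, the computed step has a barrier of 21.6 kcal/mol above the separated molecules, in electronic energy with zero-point energy at ωB97M-V/def2-TZVP//B3LYP-D3(BJ)/def2-SVP in the gas phase. Enthalpy comes next, and the step shows a barrier of 21.1 kcal/mol above the separated molecules, in enthalpy at ωB97M-V/def2-TZVP//B3LYP-D3(BJ)/def2-SVP in the gas phase. Moving on to free energy, the calculation arrives at a barrier of 35.4 kcal/mol above the separated molecules, in free energy (harmonic, 1 atm) at ωB97M-V/def2-TZVP//B3LYP-D3(BJ)/def2-SVP in the gas phase. The treatment of the low modes is the next thing to vary, and it leads to a barrier of 35.7 kcal/mol above the separated molecules, in free energy (low modes after Grimme, 1 atm) at ωB97M-V/def2-TZVP//B3LYP-D3(BJ)/def2-SVP in the gas phase. The standard state comes after that. The harmonic treatment then has a barrier of 33.5 kcal/mol above the separated molecules, in free energy (harmonic, 1 M) at ωB97M-V/def2-TZVP//B3LYP-D3(BJ)/def2-SVP in the gas phase. The treatment of the low modes then has a barrier of 33.8 kcal/mol above the separated molecules, in free energy (low modes after Grimme, 1 M) at ωB97M-V/def2-TZVP//B3LYP-D3(BJ)/def2-SVP in the gas phase.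

So far every count has started from the separated molecules. The azide and the alkyne also meet in a complex, and that minimum at the reactant end of the path offers a second zero. Counted from it, the climb comes out as a barrier of 25.5 kcal/mol above the complex of the two partners, in electronic energy at ωB97M-V/def2-TZVP//B3LYP-D3(BJ)/def2-SVP in the gas phase. The same saddle point, in free energy, stands at a barrier of 28.5 kcal/mol above the complex of the two partners, in free energy (harmonic, 1 atm) at ωB97M-V/def2-TZVP//B3LYP-D3(BJ)/def2-SVP in the gas phase.

How far apart do the two zeros lie? Counted from the complex of the two partners the barrier in electronic energy at B3LYP-D3(BJ)/def2-SVP in the gas phase is 6.9 kcal/mol higher than counted from the separated molecules. One caution: in a basis of this size each partner borrows the other's basis functions once the two are close, which lowers the complex and the transition state by a few kcal/mol against the separated molecules (basis-set superposition).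

And where does the step lead, once the ring has closed? The path has a reaction energy of -65.3 kcal/mol between the minima at the two ends of the path, in electronic energy at B3LYP-D3(BJ)/def2-SVP in the gas phase. It also has a reaction energy of -68.1 kcal/mol between the minima at the two ends of the path, in electronic energy at ωB97M-V/def2-TZVP//B3LYP-D3(BJ)/def2-SVP in the gas phase.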